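I start with the drawing: `CCC[C:2]([N-:9][N+:7]#[C:8]C)=[C:1](C)[CH3:4]>>CCC/[C:2](=[N:9]/[N:7]=[CH:8]/C)[C:1](C)=[CH2:4]`. C2 carries the propyl chain and N9, and it has a double bond to C1. C1 carries two methyl groups, and one of them, C4, holds H4. N9 is bonded to N7, and N7 is triply bonded to C8. C8 ends in a methyl group. The formal charges are minus on N9 and plus on N7. The chain C4, C1, C2, N9, N7, C8 has six atoms, so H4 has to travel from one end of it to the other. H4-C4 breaks and H4-C8 forms. H4 is the only atom that changes partners. The rest is a shift of bonds along the chain. C4-C1 rises to a double bond. C2-N9 rises to a double bond. C1-C2 drops to a single bond. N7-C8 drops from a triple to a double bond. C8 now carries the former H4 and its methyl group, and the product as drawn has no formal charges.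

I can name the step now. As drawn, from left to right, this step is a [1,6] shift of hydrogen from a methyl group, cis to the dipole on the far carbon of the vinyl group, to the nitrile carbon of an N-vinyl nitrile imine, giving an azine. This shift is one of two rival steps of this nitrile imine, and this calculation does not show it to beat the other, ring closure to a 4H-pyrazole.

A single saddle point can be quoted as several numbers, all correct. I want to pin down which one I mean. How high is it? What happens to the number when the same geometries go to other levels? What happens when a continuum solvent comes in? And where does the step end?

I fix my terms: energies are given in electronic energy at ωB97M-V/def2-TZVP//B3LYP-D3(BJ)/def2-SVP in the gas phase and a barrier is counted from the reactant at its lowest located minimum, unless something else is named. For this step I write down a barrier that comes to 24.8 kcal/mol above the reactant at its lowest located minimum, in electronic energy at ωB97M-V/def2-TZVP//B3LYP-D3(BJ)/def2-SVP in the gas phase. That is my reference point.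

Now I keep the geometries and change the level. Side by side, one set of structures, the saddle point and the minima on both sides as optimised at B3LYP-D3(BJ)/def2-SVP, gives a barrier in electronic energy above the reactant at its lowest located minimum in the gas phase of 23.6 kcal/mol at B3LYP-D3(BJ)/def2-SVP, 22.8 kcal/mol at PBE0-D3(BJ)/def2-TZVP, 23.8 kcal/mol at ωB97X-D/6-311+G(d,p) and 24.8 kcal/mol at ωB97M-V/def2-TZVP. I take two of these against the geometry's own level. For the first, from B3LYP-D3(BJ)/def2-SVP to PBE0-D3(BJ)/def2-TZVP//B3LYP-D3(BJ)/def2-SVP the barrier, counted from the reactant at its lowest located minimum, moves by 0.8 kcal/mol: the two values count as about the same; both barriers are in electronic energy in the gas phase. For the second, from B3LYP-D3(BJ)/def2-SVP to ωB97X-D/6-311+G(d,p)//B3LYP-D3(BJ)/def2-SVP the barrier, counted from the reactant at its lowest located minimum, moves by 0.2 kcal/mol: the two values count as about the same; both barriers are in electronic energy in the gas phase.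

Solvent comes last, with four continuum treatments to go through. I begin with one solvent: going from the gas phase to a conductor-like polarizable continuum model of acetonitrile at B3LYP-D3(BJ)/def2-SVP, in electronic energy, moves the barrier, counted from the reactant at its lowest located minimum, by 0.6 kcal/mol: the two values count as about the same; and going from the gas phase to the SMD (solvation model based on density) continuum model of acetonitrile at B3LYP-D3(BJ)/def2-SVP, in electronic energy, moves the barrier, counted from the reactant at its lowest located minimum, by 0.1 kcal/mol: the two values count as about the same. Then I turn to the other: going from the gas phase to a conductor-like polarizable continuum model of toluene at B3LYP-D3(BJ)/def2-SVP, in electronic energy, moves the barrier, counted from the reactant at its lowest located minimum, by 0.3 kcal/mol: the two values count as about the same; and going from the gas phase to the SMD (solvation model based on density) continuum model of toluene at B3LYP-D3(BJ)/def2-SVP, in electronic energy, moves the barrier, counted from the reactant at its lowest located minimum, by 0.4 kcal/mol: the two values count as about the same.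

That leaves the far end of the path. I note a -21.8 kcal/mol reaction energy between the minima at the two ends of the path, in electronic energy at B3LYP-D3(BJ)/def2-SVP in the gas phase. I also note a -28.3 kcal/mol reaction energy between the minima at the two ends of the path, in electronic energy at ωB97M-V/def2-TZVP//B3LYP-D3(BJ)/def2-SVP in the gas phase.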